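Before trusting any number, look at what is drawn: `c12c(ccc([N+](=O)[O-])c2)CC[N:7](C[C@@H]1O)CCCc1ccccc1.c1c(F)ccc([CH2:8][Br:1])c1>>O=[N+]([O-])c1ccc2c(c1)[C@@H](O)C[N@@+:7](CCCc1ccccc1)([CH2:8]c1ccc(F)cc1)CC2.[Br-:1]`. The substrate has a seven-membered ring fused to a benzene ring that bears a nitro group. N7 belongs to that ring and carries three carbon groups: two ring methylenes, one of them next to the carbon with the hydroxyl group, and a three-carbon chain ending in a phenyl ring. C8 carries two hydrogens, Br1 and a benzene ring with fluorine in the para position. N7-C8 forms and C8-Br1 breaks, which leaves N7 a cationic nitrogen with four carbon groups, and bromide as the anion. The drawing shows a halide displacement at carbon by a tertiary amine.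

What has to be known? The drawing is silent on how the two bonds stand at the saddle point, and any comparison needs a length for each bond where it is intact. The computation finds C8-Br1 at 1.96 Å at the reactant end and N7-C8 measuring 1.54 Å at the path's product end. How stretched is the one and how formed is the other at the transition state? The computed structure has N7-C8 of length 1.98 Å and C8-Br1 at 2.61 Å at the transition state. And is the line from N7 through C8 to Br1 straight there? The computed geometry has N7-C8-Br1 at 157° at the saddle point.

Lengths alone leave the bonding open. Bond orders (Wiberg) and charges are those of GFN2-xTB. How much of each bond is present at the transition state? The calculation finds an N7-C8 bond order of 0.35 at the transition state and a C8-Br1 bond order of 0.44. Which partner gives electrons to the other? The substrate has given up charge at the saddle point, and the fluorobenzyl bromide has taken up charge at the transition state.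

How high, then, is the barrier? OrbMol v2 (a neural network potential) produced both energies and geometries. Here, gas-phase free energy (298 K and 1 atm, low modes treated after Grimme) is meant, measured from the separate molecules, save where noted. This step has a 35.7 kcal/mol barrier. The path began from one starting conformer. The potential imitates ωB97M-V in def2-TZVPD.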